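Which bonds change in the step `C[Si](C)(C)[C:3]#[N+:5][O-:6].CO[C:2]#[CH:9]>>CO[c:2]1[o:6][n:5][c:3]([Si](C)(C)C)[cH:9]1`, between which atoms, and what barrier does the calculation give for it? The nitrile oxide `C[Si](C)(C)[C:3]#[N+:5][O-:6]` carries a trimethylsilyl group on C3; C3 is triply bonded to N5, which bears the formal positive charge and is joined to O6, which bears the formal negative charge. The alkyne `[CH:9]#[C:2]OC` carries a methoxy group on C2 and a hydrogen on C9, the two carbons of its triple bond. The step drawn here, read from left to right, is a 1,3-dipolar cycloaddition of a nitrile oxide to an alkyne. Two bonds form: C3-C9 joins the silyl-bearing carbon of the nitrile oxide to the hydrogen-bearing end of the alkyne, and O6-C2 joins the oxygen to the methoxy-bearing end. The product `CO[c:2]1[cH:9][c:3]([Si](C)(C)C)[n:5][o:6]1` has a new ring of five atoms, in which C3 bears the silyl group, C9 its hydrogen and C2 the methoxy group; the triple bonds C3-N5 and C9-C2 are now ring bonds, and the formal charges on N5 and O6 are gone.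

Gas phase, electronic energies, barriers from the complex of the two partners; the geometries come from B3LYP-D3(BJ)/def2-SVP. At B3LYP-D3(BJ)/def2-SVP this step's barrier is 20.9 kcal/mol, at B3LYP-D3(BJ)/def2-TZVP 21.8 kcal/mol: a move by +0.9 kcal/mol. The moves of 37 steps computed alike in its class have the median +0.3 kcal/mol; eight of ten are found in the span from -0.3 kcal/mol to +0.9 kcal/mol: this step lies at the upper edge of that span. At +0.3 kcal/mol the class's median move adds little, so the allowance matters most; for a next step computed alike expect the barrier at B3LYP-D3(BJ)/def2-TZVP within 0.6 kcal/mol of its barrier at B3LYP-D3(BJ)/def2-SVP plus the class's median: it held in eight of ten or more of these steps. Before anything is added, this step's two barriers stand 0.9 kcal/mol apart; the class's median added gives a sum of 21.2 kcal/mol, 0.6 kcal/mol away: within the allowance. The 37 steps counted include this step.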